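The bonds to make and break can be read off `COC[CH2:9][OH:3].CS(=O)(=O)/[N:5]=[CH:1]/C>>COC[CH:9]=[O:3].CS(=O)(=O)[NH:5][CH2:1]C`: H9-C1 and H3-N5 form, while H9-C9 and O3-H3 break. As drawn, from left to right, this step is an uncatalysed transfer of two hydrogens from an alcohol to an imine. H9 starts on C9, the carbon that bears the alcohol oxygen O3, and ends on C1, the imine carbon with the methyl group. H3 starts on O3 and ends on N5, the nitrogen that carries the sulfonyl group. C9-O3 rises to a double bond and C1-N5 drops to a single bond. The alcohol leaves as an aldehyde and the imine leaves as a sulfonamide.

Anyone planning to use this step has two questions. What does it cost to bring the two molecules to the saddle point? And how far does that number depend on the level used? The saddle point and the minima on both sides were optimised at B3LYP-D3(BJ)/def2-SVP, and every other level here is a single point on those same structures. The level is B3LYP-D3(BJ)/def2-SVP in the gas phase, the energies are given in electronic energy and a barrier is counted from the separated molecules, unless something else is named.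

On that footing, this step has a barrier of 17.4 kcal/mol above the separated molecules, in electronic energy at B3LYP-D3(BJ)/def2-SVP in the gas phase. And what separates the two sides? The calculation puts a reaction energy of -5.5 kcal/mol between the separate, relaxed molecules of the two sides, in electronic energy at B3LYP-D3(BJ)/def2-SVP in the gas phase between them.

The next level is B3LYP/def2-SVP, which keeps the basis set of the geometry's own level. The saddle point there stands at a barrier of 25.0 kcal/mol above the separated molecules, in electronic energy at B3LYP/def2-SVP//B3LYP-D3(BJ)/def2-SVP in the gas phase. The two sides are separated by a reaction energy of -4.1 kcal/mol between the separate, relaxed molecules of the two sides, in electronic energy at B3LYP/def2-SVP//B3LYP-D3(BJ)/def2-SVP in the gas phase. Set against B3LYP-D3(BJ)/def2-SVP, B3LYP/def2-SVP//B3LYP-D3(BJ)/def2-SVP raises the barrier, counted from the separated molecules, by 7.6 kcal/mol; both barriers are in electronic energy in the gas phase.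

The third level is M06-2X/6-31G(d), which carries another functional and another basis set. On the same structures the step has a barrier of 26.0 kcal/mol above the separated molecules, in electronic energy at M06-2X/6-31G(d)//B3LYP-D3(BJ)/def2-SVP in the gas phase. Its two sides are separated by a reaction energy of -4.0 kcal/mol between the separate, relaxed molecules of the two sides, in electronic energy at M06-2X/6-31G(d)//B3LYP-D3(BJ)/def2-SVP in the gas phase. Set against B3LYP-D3(BJ)/def2-SVP, M06-2X/6-31G(d)//B3LYP-D3(BJ)/def2-SVP raises the barrier, counted from the separated molecules, by 8.6 kcal/mol; both barriers are in electronic energy in the gas phase.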